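Six atoms make up the ring at the saddle point in which the bonds change, and they belong to the reaction as drawn: `c1ccc(/[CH:8]=[CH:3]\[O:1][CH2:5][C:7]#[CH:6])cc1>>c1ccc([C@@H:8]([CH:6]=[C:7]=[CH2:5])[CH:3]=[O:1])cc1`. The step drawn here, read from left to right, is a propargyl Claisen-type [3,3]-sigmatropic rearrangement to an allene.

The molecule on the left is an ether, and O1 carries two carbon arms. One arm is a styryl group: O1 sits on the alkene carbon C3, and C3 is double-bonded to C8, which carries the phenyl group. The other arm is a propargyl group: O1 sits on the methylene carbon C5, C5 is joined to C7, and C7 is triple-bonded to C6, the alkyne end. Walking round the reacting atoms gives C8, C3, O1, C5, C7, C6, and the link from C6 back to C8 is the new bond. The molecule on the right is an aldehyde with an allene on its alpha carbon.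

Now the bonds, one by one. C8-C6 forms, a new carbon-carbon bond. O1-C5 breaks, and the oxygen parts from the propargyl arm while staying on C3. C3-O1 rises to a double bond, which is the aldehyde carbonyl. C8-C3 drops to a single bond. C5-C7 rises to a double bond. The triple bond C7-C6 becomes a double bond, and C5, C7 and C6 now make up the allene, with C7 at its centre. The propargyl arm thus ends up on C8 through its alkyne end, and C5, once bonded to O1, is the methylene end of the allene.

As for what the reacting atoms bear, the phenyl group on C8 is the one group beyond hydrogen. C8, C3 and C6 each carry one hydrogen, C5 carries two, and C7 carries none. The hydrogen on C3 becomes the aldehyde hydrogen. In the product, C8 carries four different groups: its hydrogen, the phenyl group, the aldehyde carbon C3 and the allene carbon C6, and it is drawn as a single stereocentre.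

At B3LYP-D3(BJ)/def2-SVP in the gas phase: electronic energies, counted from the minimum at the reactant end of the path; a bond's progress is the share made of its change in Wiberg bond order between the path's two ends. 27.5 kcal/mol is the barrier, -18.9 kcal/mol the reaction energy. At the saddle point C8-C6 measures 2.36 Å (bond order 0.25) and O1-C5 measures 1.92 Å (bond order 0.44). The 120 steps of its class, computed alike, have a median of 38% for how far the two forming and breaking bonds have come at the saddle point, and eight of ten lie between 32% and 41%; here it is 40% on the mean: this step lies at the upper edge of that span, within a point of its end. Of these steps the half with a reaction energy of -24.9 kcal/mol or under has its saddle points at a median of 37%, the other half at 40%: in this class the bonds have come less far at the saddle points of the more downhill steps; this step is of the less downhill half. Three classes, computed alike and ordered by their median reaction energies, each with that median and, behind it, the median of how far the bonds have come at its saddle points: 222 steps of the kind a diimide reduction of an alkene: -71.4 kcal/mol, 21%; this step's own class, 120 steps: -24.9 kcal/mol, 38%; 45 steps of the kind a loss of dihydrogen from a cyclohexa-1,4-diene to an arene: -3.4 kcal/mol, 47%. In this step's class the bonds have come within 6 points of the class's median in eight of ten or more of the steps: so much to allow for on a next step of the class; less far the more downhill that next step is.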